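Let us begin with what the forecaster could see: the two structures, the bonds that change, the level and the medium. It could see no number of the calculation. We write the step on the board: `C[C:2](=O)[O:4]/[C:5](C)=[CH:9]\[C:7](C)=[N:6]\C(F)(F)F>>C[C:2](=O)[N:6](C(F)(F)F)/[C:7](C)=[CH:9]\[C:5](C)=[O:4]`.

We read the left side slowly. The acetyl carbon C2 is bonded to O4, and O4 is bonded to C5. C5 carries a methyl group and is double-bonded to C9. C9 is joined to C7, which carries a second methyl group and is double-bonded to the nitrogen N6, and N6 bears the trifluoromethyl group. On the right side, C2 is bonded to N6, and O4 is a carbonyl oxygen on C5. In this step N6-C2 forms and O4-C2 breaks. Along the chain, C7-C9 rises to a double bond and C5-O4 rises to a double bond. N6-C7 drops to a single bond, and C9-C5 drops to a single bond.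

The step drawn here, read from left to right, is a 1,5-shift of an acyl group from oxygen to nitrogen.

Now we follow the forecaster's reasoning from these structures. The forecaster pictured the lone pair of N6 attacking C2 as O4-C2 stretched. It reasoned that the trifluoromethyl group would make N6 a poor nucleophile and would raise the barrier. The forecaster thought the trade of an enol ester and an imine for a conjugated ketone and an amide would give a large driving force. That driving force should keep the transition state from being late; the weak nucleophile and the bending of the bridge should pull it toward the middle. The forecaster concluded that the transition state would be central. It expected O4-C2 to be stretched and to stay shorter than N6-C2.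

Let us go to the calculation, and to the bond that is lost. The optimised structures have O4-C2 at 1.39 Å at the reactant end of the path and O4-C2 at 1.74 Å at the transition state. The forecast of 1.75 Å for O4-C2 came out 0.01 Å too long, which counts as a hit.

The new bond is our next line on the board. On this bond the computed structures give N6-C2 at 1.41 Å at the product end of the path and N6-C2 at 1.86 Å at the transition state. The forecast of 1.95 Å for N6-C2 came out 0.09 Å too long, which counts as a hit.

We need energies now. The level is PBE0-D3(BJ)/def2-TZVP//B3LYP-D3(BJ)/def2-SVP in the gas phase and the energies are given in electronic energy, unless something else is named; a barrier is counted from the minimum at the reactant end of the path. For the step as a whole, the calculation arrives at a reaction energy of -0.8 kcal/mol in electronic energy between the minima at the two ends of the path at PBE0-D3(BJ)/def2-TZVP//B3LYP-D3(BJ)/def2-SVP in the gas phase. At this level and between these minima, the driving force is smaller than the forecaster expected.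

How high is the climb, and how much does it depend on the method? With the saddle point and the minima on both sides kept as optimised at B3LYP-D3(BJ)/def2-SVP, the barrier in electronic energy above the minimum at the reactant end of the path in the gas phase comes to 12.5 kcal/mol at B3LYP-D3(BJ)/def2-SVP, 13.8 kcal/mol at B3LYP/6-31G(d), 12.9 kcal/mol at B3LYP-D3(BJ)/6-31G(d), 16.8 kcal/mol at ωB97X-D/def2-TZVP and 13.7 kcal/mol at PBE0-D3(BJ)/def2-TZVP. The blind forecast of 27.0 kcal/mol for the barrier in electronic energy above the minimum at the reactant end of the path at PBE0-D3(BJ)/def2-TZVP//B3LYP-D3(BJ)/def2-SVP in the gas phase came out 13.3 kcal/mol too high.

What does a continuum around the molecule do to that climb? Going from the gas phase to the SMD (solvation model based on density) continuum model of acetonitrile at B3LYP-D3(BJ)/def2-SVP, in electronic energy, moves the barrier, counted from the reactant at its lowest located minimum, by 0.2 kcal/mol, which counts as about the same. For the second medium, going from the gas phase to the SMD (solvation model based on density) continuum model of toluene at B3LYP-D3(BJ)/def2-SVP, in electronic energy, moves the barrier, counted from the reactant at its lowest located minimum, by 0.3 kcal/mol, which counts as about the same.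

That leaves the look of the saddle point, and for this we turn to bond orders and charges. Bond orders are Wiberg bond orders in the IAO basis and charges are IAO charges, at B3LYP-D3(BJ)/def2-SVP. The two bonds at the acyl carbon carry N6-C2 with a bond order of 0.47 at the transition state and O4-C2 with a bond order of 0.48. Along the carbon bridge we write down C7-C9 with a bond order of 1.36 and C9-C5 with a bond order of 1.36. At the two outer bonds of the chain stand C5-O4 with a bond order of 1.39 and N6-C7 with a bond order of 1.40.

We put the charges in pairs on the board. The migrating carbon has 0.54 e on C2 at the reactant end of the path and 0.51 e on C2 at the transition state. The oxygen it leaves has -0.32 e on O4 at the reactant end of the path and -0.39 e on O4 at the transition state. The nitrogen it reaches has -0.37 e on N6 at the reactant end of the path and -0.30 e on N6 at the transition state.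

How far have the two bonds come? N6-C2 stands at 43% of its change in bond order, and O4-C2 stands at 51% of its change in bond order. The two forming and breaking bonds have made 47% of their change in bond order on average. The blind forecast that the transition state would be central holds: the saddle point is central.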